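I look at the drawing first: `N#Cc1ccc(/[CH:6]=[CH:4]/[CH2:2][B:9]2OCCO2)cc1>>N#Cc1ccc([C@@H:6]([CH:4]=[CH2:2])[B:9]2OCCO2)cc1`. On the left, B9 sits on C2, a methylene carbon. B9 also carries two oxygens, and they close a five-membered ring with two carbons. C6 carries an aryl ring with a cyano group at the opposite ring position. C4 stands between C2 and C6, doubly bonded to C6. On the right, B9 sits on C6, and C2 is a methylene end. So B9-C6 forms and B9-C2 breaks. C2-C4 rises to a double bond, and C4-C6 drops to a single bond. The step drawn here, read from left to right, is a 1,3-borotropic shift of an allylboron compound.

What should the climb cost? The forecaster reasoned that the oxygen lone pairs made B9 a poor acceptor for C6. It reasoned that boron would have to shed part of that donation at the saddle point. The forecaster thought the cyano-bearing aryl group on C6 would help somewhat with the developing negative charge. It thought the small diol ring would trim the climb a little.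

I turn to the far end of the step. The forecaster reasoned that the product would lose the conjugation between alkene and aryl ring. It thought the move to a terminal vinyl group would cost energy too. It expected boron at the benzylic carbon to recover only part of that cost. The forecaster concluded that the product should lie above the reactant.

Now I want energies. Unless something else is named, an energy here is an electronic energy at ωB97M-V/def2-TZVP on geometries from B3LYP-D3(BJ)/def2-SVP in the gas phase, and a barrier is counted from the reactant at its lowest located minimum. The climb comes out as a 40.4 kcal/mol barrier in electronic energy above the reactant at its lowest located minimum at ωB97M-V/def2-TZVP//B3LYP-D3(BJ)/def2-SVP in the gas phase. The blind forecast of 38.0 kcal/mol for the barrier in electronic energy above the reactant at its lowest located minimum at ωB97M-V/def2-TZVP//B3LYP-D3(BJ)/def2-SVP in the gas phase lies 2.4 kcal/mol under the calculated value.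

Next I ask where the count starts. The end of the path offers a zero of its own. From there the calculation has a 40.4 kcal/mol barrier in electronic energy above the minimum at the reactant end of the path at ωB97M-V/def2-TZVP//B3LYP-D3(BJ)/def2-SVP in the gas phase.

I move on to the level of theory. Keeping the structures of the saddle point and of the minima on both sides as B3LYP-D3(BJ)/def2-SVP gave them, the barrier in electronic energy above the reactant at its lowest located minimum in the gas phase is 41.8 kcal/mol at B3LYP-D3(BJ)/def2-SVP, 42.8 kcal/mol at B3LYP-D3(BJ)/6-31G(d), 44.0 kcal/mol at B3LYP-D3(BJ)/def2-TZVP, 38.8 kcal/mol at M06-2X/def2-TZVP and 40.4 kcal/mol at ωB97M-V/def2-TZVP. I take two of these apart. Set against B3LYP-D3(BJ)/def2-SVP, B3LYP-D3(BJ)/def2-TZVP//B3LYP-D3(BJ)/def2-SVP raises the barrier, counted from the reactant at its lowest located minimum, by 2.2 kcal/mol, both in electronic energy in the gas phase. Set against B3LYP-D3(BJ)/def2-SVP, M06-2X/def2-TZVP//B3LYP-D3(BJ)/def2-SVP lowers the barrier, counted from the reactant at its lowest located minimum, by 3.0 kcal/mol, both in electronic energy in the gas phase.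

Last, I put a continuum around the molecule. Going from the gas phase to a conductor-like polarizable continuum model of acetonitrile at B3LYP-D3(BJ)/def2-SVP, in electronic energy, moves the barrier, counted from the reactant at its lowest located minimum, by 0.2 kcal/mol, which counts as about the same. Going from the gas phase to the SMD (solvation model based on density) continuum model of acetonitrile at B3LYP-D3(BJ)/def2-SVP, in electronic energy, moves the barrier, counted from the reactant at its lowest located minimum, by 0.2 kcal/mol, which counts as about the same. I switch to the second solvent. Going from the gas phase to a conductor-like polarizable continuum model of toluene at B3LYP-D3(BJ)/def2-SVP, in electronic energy, moves the barrier, counted from the reactant at its lowest located minimum, by 0.1 kcal/mol, which counts as about the same. Going from the gas phase to the SMD (solvation model based on density) continuum model of toluene at B3LYP-D3(BJ)/def2-SVP, in electronic energy, moves the barrier, counted from the reactant at its lowest located minimum, by 0.4 kcal/mol, which counts as about the same.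

I finish where the step leads. The calculation ends on a reaction energy of 4.5 kcal/mol in electronic energy between the minima at the two ends of the path at ωB97M-V/def2-TZVP//B3LYP-D3(BJ)/def2-SVP in the gas phase. It also gives a reaction energy of 4.5 kcal/mol in electronic energy between the separate, relaxed molecules of the two sides at ωB97M-V/def2-TZVP//B3LYP-D3(BJ)/def2-SVP in the gas phase. It adds a reaction energy of 6.3 kcal/mol in electronic energy between the minima at the two ends of the path at B3LYP-D3(BJ)/def2-SVP in the gas phase. The blind forecast of 4.0 kcal/mol for the reaction energy in electronic energy between the separate, relaxed molecules of the two sides at ωB97M-V/def2-TZVP//B3LYP-D3(BJ)/def2-SVP in the gas phase lies 0.5 kcal/mol under the calculated value and counts as a hit.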